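How high is the barrier of this step, and how much of that number depends on the calculation behind it?

Take a look at what sits on the reacting atoms in the step as drawn: `N#C[C:8]1=[CH:2]CCC1=O.C[C:6](=[O:4])[O:10][OH:9]>>N#C[C@:8]12C(=O)CC[C@H:2]1[O:9]2.C[C:6]([OH:4])=[O:10]`. The step drawn here, read from left to right, is an epoxidation of an alkene by a peracid (the Prilezhaev reaction).

The alkene partner, `N#C[C:8]1=[CH:2]CCC1=O`, is a five-membered ring ketone whose ring double bond runs between C8 and C2. C8 carries the cyano group, and its other ring neighbour is the ketone carbon, which places the carbonyl group right next to this reacting atom. C2 carries one hydrogen and a ring methylene group. The peracid, `C[C:6](=[O:4])[O:10][OH:9]`, is peracetic acid: C6 bears a methyl group, is double-bonded to O4 and single-bonded to O10, O10 is joined to O9, and O9 carries H9.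

Now the bonds. Three bonds form and two break. O9 is the oxygen that passes to the ring: C8-O9 and C2-O9 are new bonds, and the O9-O10 bond breaks. The O9-H9 bond breaks as well, and H9 ends up on O4 in the new H9-O4 bond. In the ring, C8-C2 drops to a single bond. In the acid, C6-O4 drops to a single bond, and O10-C6 rises to a double bond. Of the ring atoms of the ketone, only C8 and C2 change their bonds.

What is new in `N#C[C@@:8]12[O:9][C@@H:2]1CCC2=O` is a three-membered ring of C8, C2 and O9, fused to the five-membered ring, with O9 now on both C8 and C2. The other product, `C[C:6](=[O:10])[OH:4]`, is acetic acid, with the former H9 on O4 and O10 as its carbonyl oxygen.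

Counted from the separated molecules: electronic energies, gas phase, geometries from B3LYP-D3(BJ)/def2-SVP throughout. +3.2 kcal/mol: by so much this step's barrier moves from B3LYP-D3(BJ)/def2-SVP, 15.1 kcal/mol, to B3LYP-D3(BJ)/def2-TZVP, 18.3 kcal/mol. Of its class 149 steps are computed alike: for them that move has a median of +1.9 kcal/mol, and eight of ten lie between +0.8 kcal/mol and +3.1 kcal/mol: this step lies over the upper end of that span. For a next step of this class computed alike: add the class's median to the barrier at B3LYP-D3(BJ)/def2-SVP and allow for 1.2 kcal/mol: so near the sum came to the barrier at B3LYP-D3(BJ)/def2-TZVP in eight of ten or more of these steps. On this step itself 15.1 kcal/mol with the median added gives 17.0 kcal/mol, 1.3 kcal/mol from the 18.3 kcal/mol at B3LYP-D3(BJ)/def2-TZVP: outside that allowance.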